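Note to self, on the diazo ketone and the unsaturated aldehyde. Start with the diazo partner, `CC(=O)[CH:4]=[N+:6]=[N-:1]`. C4 carries one hydrogen and an acetyl group, and it is double-bonded to N6. N6 bears the formal plus charge and the terminal N1 bears the formal minus charge. The chain C4, N6, N1 is therefore a three-atom unit with an acetyl group on its carbon end and no substituent on its nitrogen end.

The other partner is `C[C:3](C=O)=[CH2:8]`. C3 carries a methyl group and a formyl group, and C8 is an unsubstituted methylene end. C3-C8 is the one carbon-carbon double bond in that molecule.

The whole reaction as drawn: `CC(=O)[CH:4]=[N+:6]=[N-:1].C[C:3](C=O)=[CH2:8]>>CC(=O)[C@H:4]1[N:6]=[N:1][CH2:8][C@:3]1(C)C=O`. Read the labels across the arrow. C4-C3 forms and N1-C8 forms, so each end of the three-atom unit takes one end of the double bond. The carbon end, C4, bonds to the carbon with the two groups, and the nitrogen end, N1, bonds to the methylene end. C4-N6 drops to a single bond, and C3-C8 drops to a single bond. N6-N1 is drawn double on both sides of the arrow, and the formal charges are gone from the product. At the saddle point the reacting atoms form a ring of five atoms. In the product, C3 has four carbon neighbours: the methyl carbon, the formyl carbon, C4 and C8. C4 keeps its hydrogen and its acetyl group, so the acetyl and formyl groups stand on neighbouring ring carbons.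

How high is the pass to this product?

Energies are electronic, at B3LYP-D3(BJ)/def2-SVP; the barrier is counted from the complex of the two partners; each number in a solvent rests on single points at the gas-phase geometries and is set against the gas phase; 0.5 kcal/mol or less counts as about the same. The calculation finds a barrier of 22.4 kcal/mol in the gas phase. The conductor-like model lowers the barrier by 0.9 kcal/mol in acetonitrile and lowers it by 0.5 kcal/mol in toluene: the second counts as about the same as in the gas phase. SMD lowers the barrier by 1.7 kcal/mol in acetonitrile and lowers it by 0.9 kcal/mol in toluene. For acetonitrile SMD leaves the barrier 0.8 kcal/mol below the conductor-like model's, the larger of the two gaps between the models. By charge is meant the IAO charge. The labelled atoms are C4, N6 and N1 of the diazo chain and C3 and C8 of the aldehyde partner; C4-C3 and N1-C8 are the two new bonds, and C4-N6 and C3-C8 each drop to a single bond. The labelled atoms bear 0.29 e less charge, whatever its sign, at the transition state than at the reactant end of the path. In every 100 steps computed alike whose labelled atoms bear over 0.10 e less charge, signs aside, at the transition state, acetonitrile in the conductor-like model lowers the barrier in 31, raises it in 34 and leaves it about the same in 35: this step belongs to the 31 with the lower barrier; in SMD acetonitrile lowers this step's barrier.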